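`[H]/N=C/[C:4]1([CH2:1][OH:6])C[CH:8]1O`

A: Begin with the ring in which the bonds change: C1, C4, C8 and O6, four atoms. The reactant is `[H]/N=C/[C:4]1([CH2:1][OH:6])C[CH:8]1O`, the product `[H]/N=C/[C:4](C[CH:8](O)[OH:6])=[CH2:1]`.

B: Read the connections for me.

A: C4 is a corner of the three-membered carbon ring and carries the imine carbon as well as C1, the methylene group that holds the hydroxyl oxygen O6. C8 is another corner of that ring and bears a hydroxyl group of its own. In the product C8 holds two hydroxyl groups, one of them O6, and C1 has become a terminal methylene group on C4.

B: So the list of changes?

A: C8-O6 forms. C8-C4 breaks, which opens the small ring. C1-O6 breaks. C4-C1 rises to a double bond.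

B: Then O6, with its hydrogen, moves from C1 to C8. The open questions: do the three bonds change as one or in sequence? Where on the path does the transition state lie? How high is it?

A: Two conventions are needed to follow the path. For the energies, barriers are counted from the minimum at the reactant end of the path; unless something else is named they are given in electronic energy, in the gas phase, at B3LYP-D3(BJ)/def2-SVP. For the bonds, bond orders are Wiberg bond orders in the IAO basis.

B: Go to the summit. I want to see how much of the ring bond remains there, and how O6 is shared between its two carbons.

A: The calculation finds that at 65% of the stretch of the path in which the bonds change the electronic energy at B3LYP-D3(BJ)/def2-SVP in the gas phase is 45.8 kcal/mol above the minimum at the reactant end of the path, with C8-O6 at 2.05 Å (bond order 0.36), C8-C4 at 2.39 Å (0.11), C1-O6 at 1.58 Å (0.73).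

B: Is that point the saddle itself?

A: Yes: the transition state lies at 65% of the stretch of the path in which the bonds change.

B: And the sequence of ring opening and oxygen transfer?

A: On that, along the path C8-O6 lags behind C8-C4. Likewise along the path C8-C4 changes before C1-O6.

B: What of the two bonds to O6, one against the other?

A: In the computed path, along the path C8-O6 and C1-O6 change together.

B: Does any of this amount to separate stages?

A: Along the path the bonds change in one stage.

B: Now the product end. What to look at there is whether O6 has settled on C8, and what is left of its link to C1.

A: Close to the end, at 97% of the stretch of the path in which the bonds change the electronic energy at B3LYP-D3(BJ)/def2-SVP in the gas phase is 8.8 kcal/mol above the minimum at the reactant end of the path, with C8-O6 at 1.51 Å (bond order 0.90), C8-C4 at 2.40 Å (0.01), C1-O6 at 2.13 Å (0.11).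

B: That leaves the height. What does the step cost?

A: The geometry's own method yields a 45.8 kcal/mol barrier in electronic energy above the minimum at the reactant end of the path at B3LYP-D3(BJ)/def2-SVP in the gas phase.

B: Is there a second method on the same geometries?

A: There is, and it returns a 50.8 kcal/mol barrier in electronic energy above the minimum at the reactant end of the path at ωB97M-V/def2-TZVP//B3LYP-D3(BJ)/def2-SVP in the gas phase.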